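The problem as it is set: for the step `N/[CH:5]=[C:6](\O)[C:3](=O)[CH2:4]N>>N[CH:5]([C:6](O)=[C:3]=O)[CH2:4]N`, how high is the barrier, and how long are the forming bond C4-C5 and the breaking bond C4-C3 at the transition state? The convention of the answer is this: the level is B3LYP-D3/TZVP in the gas phase and the energies are given in electronic energy, unless something else is named; a barrier is counted from the reactant as the data set optimised it on its own. The energies are the RGD1 data set's own, at B3LYP-D3/TZVP; the set assigned the saddle point to this reaction with a trained classifier and reports no path followed from it at a DFT level; bond orders and charges are ours, at B3LYP-D3(BJ)/def2-SVP on the data set's geometries.

Which bonds change? In the reactant `N/[CH:5]=[C:6](\O)[C:3](=O)[CH2:4]N` the aminomethyl carbon C4 is attached to the ketone carbon C3. C3 is attached to C6, which bears the hydroxy group and is drawn with a double bond to C5, the carbon with the amino group. In the product `N[CH2:4][CH:5](N)[C:6](O)=[C:3]=O` C4 is attached to C5. So C4-C3 breaks and C4-C5 forms. C6-C5 drops to a single bond, and C3-C6 rises to a double bond, which leaves C3 doubly bonded on both sides, to its oxygen and to C6.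

What kind of transition state is this? C4, C3, C6 and C5 are the reacting atoms, and they form a ring of four atoms at the saddle point, with C4 held between its old partner and its new one.

How high should the barrier be? The forecaster reasoned that a shift of a saturated carbon over three carbons in one step is difficult, since the migrating carbon would have to bridge two partners while only partly bonded to each. It thought that the amino group on C4 could ease this by giving the migrating carbon some cationic character. The forecaster judged that the product would be rich in energy, so the barrier was expected to be large all the same.

The calculation gives a barrier of 79.3 kcal/mol in electronic energy at B3LYP-D3/TZVP in the gas phase (above the reactant as the data set optimised it on its own). On the height of the barrier, the blind forecast of 49.0 kcal/mol for the barrier in electronic energy at B3LYP-D3/TZVP in the gas phase (above the reactant as the data set optimised it on its own) came out 30.3 kcal/mol too low.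

What does the product side cost? For the two sides the calculation gives a reaction energy of 28.9 kcal/mol in electronic energy at B3LYP-D3/TZVP in the gas phase (between the molecules of the two sides, each as the data set optimised it on its own). For the way back it gives a reverse barrier of 50.4 kcal/mol in electronic energy at B3LYP-D3/TZVP in the gas phase (above the product as the data set optimised it on its own).

How long are the two bonds to C4 at the saddle point? The forecaster pictured C4 between its two partners with both bonds stretched and close to equal. It expected the breaking bond to be somewhat the shorter of the two.

For the forming bond, the blind forecast of 2.20 Å for C4-C5 at the transition state came out exactly right, which counts as a hit. For the breaking bond, the forecast of 2.10 Å for C4-C3 came out 0.04 Å too short, which counts as a hit.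

How much bonding is left in these contacts? A word on the quantities: the bond orders are of Wiberg's kind, in the IAO basis and the charges are IAO charges, at B3LYP-D3(BJ)/def2-SVP on the data set's geometries. The saddle point shows a bond order of 0.36 for C4-C5 at the transition state and a bond order of 0.35 for C4-C3. In the three-carbon unit the calculation finds a bond order of 1.49 for C3-C6 and a bond order of 1.10 for C6-C5. On where the saddle point stands between the two sides: the two forming and breaking bonds have made 50% of their change in bond order on average, and this is a central transition state.

Does C4 carry positive charge? The calculation puts -0.27 e on C4 at the transition state and 0.33 e on C3. By this measure, the forecaster's guess of some cationic character on C4 did not hold.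

Answer: a barrier of 79.3 kcal/mol in electronic energy at B3LYP-D3/TZVP in the gas phase (above the reactant as the data set optimised it on its own); C4-C5 at 2.20 Å and C4-C3 at 2.14 Å at the transition state.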